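The five-membered ring of `Cl[c:1]1o[cH:8][cH:4][cH:7]1` holds one oxygen, and that oxygen is bonded to both C1 and C8. C1 bears the chlorine atom, C8 a hydrogen. Between them, on the carbon side of the ring, stand C7 and C4. The partner `C/[CH:2]=[CH:3]/C#N` is an open chain with a double bond C2-C3, where C2 carries a methyl group and C3 the cyano group.

Which bonds must change to reach `C[C@@H:2]1[C@:1]2(Cl)O[C@@H:8]([CH:4]=[CH:7]2)[C@H:3]1C#N`? C1-C2 forms and C8-C3 forms, so the chlorine-bearing carbon is joined to the methyl-bearing carbon, and the hydrogen-bearing ring carbon to the carbon with the cyano group. C1-C7 drops to a single bond, C4-C8 drops to a single bond, and C2-C3 drops to a single bond. C7-C4 rises to a double bond. The oxygen stays bonded to C1 and C8 and becomes a bridge in the bicyclic product.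

What shape does the saddle point have? In the optimised structure the reacting atoms form a ring of six atoms, and the approach is endo.

How high does this saddle point lie, and what is returned once both new bonds are made? An energy needs a convention: the level is B3LYP-D3(BJ)/def2-SVP in the gas phase and the energies are given in electronic energy, unless something else is named; a barrier is counted from the separated molecules. The climb from the two starting molecules comes out as a barrier of 17.6 kcal/mol in electronic energy above the separated molecules at B3LYP-D3(BJ)/def2-SVP in the gas phase. Across the whole step the calculation finds a reaction energy of -10.4 kcal/mol in electronic energy between the separate, relaxed molecules of the two sides at B3LYP-D3(BJ)/def2-SVP in the gas phase.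

How far do these two numbers depend on the level that is chosen? The saddle point and the minima on both sides were optimised once, and every other level is a single point on those structures.

What comes of keeping the name of the method and exchanging the basis set alone? The result is a barrier of 17.3 kcal/mol in electronic energy above the separated molecules at B3LYP-D3(BJ)/6-31G(d)//B3LYP-D3(BJ)/def2-SVP in the gas phase, beside a reaction energy of -12.4 kcal/mol in electronic energy between the separate, relaxed molecules of the two sides at B3LYP-D3(BJ)/6-31G(d)//B3LYP-D3(BJ)/def2-SVP in the gas phase. Against the level of the geometry, going from B3LYP-D3(BJ)/def2-SVP to B3LYP-D3(BJ)/6-31G(d)//B3LYP-D3(BJ)/def2-SVP, in electronic energy in the gas phase, moves the barrier, counted from the separated molecules, by 0.3 kcal/mol, which counts as about the same.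

What do the two levels give whose names lack the dispersion label? One of them yields a barrier of 27.5 kcal/mol in electronic energy above the separated molecules at B3LYP/def2-SVP//B3LYP-D3(BJ)/def2-SVP in the gas phase, with a reaction energy of -0.9 kcal/mol in electronic energy between the separate, relaxed molecules of the two sides at B3LYP/def2-SVP//B3LYP-D3(BJ)/def2-SVP in the gas phase. As a shift, going from B3LYP-D3(BJ)/def2-SVP to B3LYP/def2-SVP//B3LYP-D3(BJ)/def2-SVP, in electronic energy in the gas phase, raises the barrier, counted from the separated molecules, by 9.9 kcal/mol. The other has a barrier of 27.2 kcal/mol in electronic energy above the separated molecules at B3LYP/6-31G(d)//B3LYP-D3(BJ)/def2-SVP in the gas phase, and for the step as a whole a reaction energy of -2.9 kcal/mol in electronic energy between the separate, relaxed molecules of the two sides at B3LYP/6-31G(d)//B3LYP-D3(BJ)/def2-SVP in the gas phase. Here going from B3LYP-D3(BJ)/def2-SVP to B3LYP/6-31G(d)//B3LYP-D3(BJ)/def2-SVP, in electronic energy in the gas phase, raises the barrier, counted from the separated molecules, by 9.6 kcal/mol.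

What remains is the one level with another method name and another basis set. It returns a barrier of 21.9 kcal/mol in electronic energy above the separated molecules at M06-2X/def2-TZVP//B3LYP-D3(BJ)/def2-SVP in the gas phase, along with a reaction energy of -11.6 kcal/mol in electronic energy between the separate, relaxed molecules of the two sides at M06-2X/def2-TZVP//B3LYP-D3(BJ)/def2-SVP in the gas phase. Set beside the starting level, going from B3LYP-D3(BJ)/def2-SVP to M06-2X/def2-TZVP//B3LYP-D3(BJ)/def2-SVP, in electronic energy in the gas phase, raises the barrier, counted from the separated molecules, by 4.3 kcal/mol.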